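The drawing to begin from is `C[C:3]1([C:9](=O)[C:1]#N)C[CH2:6]1>>C[C:3]1([C:1]#N)C[CH2:6][C:9]1=O`. The forecaster thought of a ring expansion coupled to a migration of the cyano group. In the reactant, C3 bears a methyl group and belongs to a three-membered ring with C6 and one further methylene. C3 also carries the carbonyl carbon C9, and C9 is bonded to C1, the carbon of the cyano group. The product has a four-membered ring of C3, that further methylene, C6 and C9, with the carbonyl still on C9 and the cyano group now on C3. Two bonds form, C3-C1 and C6-C9, and two break, C3-C6 and C9-C1.

The forecaster pictured a two-fold shift around the carbonyl, with C6 migrating from C3 to C9 while the cyano group would migrate the opposite way. It judged that the carbonyl oxygen would act as a transient electron sink. The forecaster thought that the methyl group on C3 would help as C3-C6 stretched, and that the cyano fragment would be a reasonable leaving group. The forecaster reasoned that two sigma bonds would have to break in one event with no bond fully formed to compensate. The forecaster concluded that the barrier should lie in the range of thermal skeletal rearrangements without catalysis. It expected C3-C6 to be clearly broken but still interacting at the transition state. The forming C6-C9 bond was expected to be somewhat longer than that, since the carbonyl carbon would be attacked from the side as the ring pivots. Breaking and forming should be roughly balanced, so the transition state should sit centrally between reactant and product.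

Throughout the account of the calculation, the level is ωB97M-V/def2-TZVP//B3LYP-D3(BJ)/def2-SVP in the gas phase and the energies are given in electronic energy, unless something else is named; a barrier is counted from the minimum at the reactant end of the path. The path has a single stage, and its transition state carries a single imaginary frequency of 345i cm-1. At that point the reacting atoms C3, C1, C9 and C6 form a ring of four atoms. The step comes out with a reaction energy in electronic energy between the minima at the two ends of the path at ωB97M-V/def2-TZVP//B3LYP-D3(BJ)/def2-SVP in the gas phase that comes to -6.6 kcal/mol. Keeping the structures of the saddle point and of the minima on both sides as B3LYP-D3(BJ)/def2-SVP gave them, the barrier in electronic energy above the minimum at the reactant end of the path in the gas phase is 74.2 kcal/mol at B3LYP-D3(BJ)/def2-SVP, 78.6 kcal/mol at M06-2X/def2-TZVP and 74.6 kcal/mol at ωB97M-V/def2-TZVP. The blind forecast of 44.0 kcal/mol for the barrier in electronic energy above the minimum at the reactant end of the path at ωB97M-V/def2-TZVP//B3LYP-D3(BJ)/def2-SVP in the gas phase was 30.6 kcal/mol too low.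

Turning from energies to geometry, the optimised structures give the ring bond a C3-C6 distance of 1.53 Å at the reactant end of the path, then a C3-C6 distance of 2.13 Å at the transition state. The forecast of 2.05 Å for C3-C6 was 0.08 Å too short, which counts as a hit. The new ring bond appears with a C6-C9 distance of 1.52 Å at the product end of the path and a C6-C9 distance of 1.67 Å at the transition state. The forecast of 2.15 Å for C6-C9 was 0.48 Å too long. The two remaining bonds both involve the cyano carbon C1. The optimised structures have a C9-C1 distance of 1.49 Å at the reactant end of the path and a C9-C1 distance of 1.58 Å at the transition state, and then a C3-C1 distance of 2.17 Å and a C3-C1 distance of 1.46 Å at the product end of the path.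

The charges are IAO charges and the bond orders are of Wiberg's kind, in the IAO basis, at B3LYP-D3(BJ)/def2-SVP. Between the ring atoms lie a bond order of 0.13 for C3-C6 at the transition state and a bond order of 0.76 for C6-C9. Around the cyano carbon lie a bond order of 0.77 for C9-C1 and a bond order of 0.20 for C3-C1. In terms of progress, C3-C6 stands at 87% of its change in bond order, and C6-C9 stands at 78% of its change in bond order. For the cyano carbon, C9-C1 stands at 21% of its change in bond order, and C3-C1 stands at 19% of its change in bond order. The motion at the saddle point can be read from its mode: C3-C1 makes up 59% of the stretching of the four forming and breaking bonds in the imaginary mode, and C9-C1 makes up 28% of the stretching of the four forming and breaking bonds in the imaginary mode. Over all four bonds, the four forming and breaking bonds have made 51% of their change in bond order on average at the transition state, with a synchronicity of 0.60 at the transition state. On the position of this point along the path, the blind forecast that the transition state would be central holds: this is a central transition state.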